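`F[C@@H:1]1[CH2:10][C@H:4]2[CH:8]=[CH:7][C@@H:6]1[CH:9]=[CH:11]2>>F[CH:1]=[CH2:10].[cH:4]1[cH:8][cH:7][cH:6][cH:9][cH:11]1`

`O=C(C(F)(F)F)[C@@H:1]1[CH2:10][C@@H:4]2[CH:8]=[CH:7][C@H:6]1[CH:9]=[CH:11]2>>O=C(C(F)(F)F)[CH:1]=[CH2:10].[cH:4]1[cH:8][cH:7][cH:6][cH:9][cH:11]1`

The pair shown is made of two reactions of a single class: each time, from left to right as drawn, a retro-Diels-Alder loss of an alkene from a bicyclooctadiene to an arene.

Single change between the two: C1 carries a fluorine atom in the fluoro member and a trifluoroacetyl group in the trifluoroacetyl member. Left-hand side, each time: one bicyclic molecule with C4 and C6 as bridgeheads, joined through three bridges, namely C10 and C1, C8 and C7, and C11 and C9. Right-hand side, each time: two molecules, an alkene made of C1 and C10, and benzene, whose six-membered ring runs C4, C8, C7, C6, C9, C11.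

For both members, C4-C10 and C6-C1 break, and C1-C10 rises to a double bond. In the ring, C4-C8, C4-C11, C7-C6 and C6-C9 are single on the left, C8-C7 and C9-C11 double on the left, and all six are arene bonds on the right.

The changed group sits directly on C1 on both sides, so on an atom whose bonds change. On the left, C1 is the bridge carbon bonded to bridgehead C6; on the right, it is the alkene carbon opposite the methylene end C10. In the trifluoroacetyl member, the carbonyl carbon is the atom bonded to C1, and the oxygen and the trifluoromethyl group are attached to that carbonyl carbon. Both members give the same unsubstituted benzene.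

Reactants and products keep the structures optimised at B3LYP-D3(BJ)/def2-SVP, at whichever level their energy is computed; the four reaction energies are electronic energies, computed for the gas phase; for both members the reaction energy is taken between the separate, relaxed molecules of the two sides, right-hand side less left-hand side; lower means more negative or less positive, and a lower member is named only where the two differ by more than 1.0 kcal/mol.

The fluoro member has a reaction energy of -3.4 kcal/mol at B3LYP-D3(BJ)/def2-SVP, the trifluoroacetyl member one of -5.1 kcal/mol: the trifluoroacetyl member is lower in reaction energy by 1.7 kcal/mol.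

At B3LYP-D3(BJ)/def2-TZVP the reaction energy of the fluoro member is -9.2 kcal/mol and that of the trifluoroacetyl member -12.2 kcal/mol; the trifluoroacetyl member's reaction energy is the lower of the two, by 3.0 kcal/mol.

The trifluoroacetyl member's reaction energy less the fluoro member's equals the energy of an exchange on paper, in which the trifluoroacetyl member's reaction runs forwards and the fluoro member's backwards.

From B3LYP-D3(BJ)/def2-SVP to B3LYP-D3(BJ)/def2-TZVP, -5.8 kcal/mol is the shift of the fluoro member's reaction energy and -7.1 kcal/mol that of the trifluoroacetyl member's; the difference reads -1.7 kcal/mol at B3LYP-D3(BJ)/def2-SVP and -3.0 kcal/mol at B3LYP-D3(BJ)/def2-TZVP and so changes by 1.3 kcal/mol.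

In this class, where 130 pairs of 110 reactions are counted, signs aside, the median is 6.1 kcal/mol for a reaction energy's shift and 0.3 kcal/mol for a difference's change, and 0.8 kcal/mol bounds the change in eight pairs out of ten; ranking is possible at B3LYP-D3(BJ)/def2-SVP for 70 pairs: at B3LYP-D3(BJ)/def2-TZVP the ranking comes out the same in 58, opposite in none, too close to call in 12; the pairs counted for the class include this pair.

For one more pair from the class, estimate the difference at B3LYP-D3(BJ)/def2-TZVP by the one at B3LYP-D3(BJ)/def2-SVP; eight times out of ten the two lie within 0.8 kcal/mol; the ranking is kept in 58 of 70 ranked pairs; one reaction energy alone shifts by 6.1 kcal/mol in the median, at least double the 0.3 kcal/mol of a difference; the 0.8 kcal/mol reflects how the differences scatter, not how accurate either level is.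

For this pair the rule is off by 1.3 kcal/mol, a miss outside the 0.8 kcal/mol that covers eight pairs in ten; and the trifluoroacetyl member keeps the lower reaction energy from B3LYP-D3(BJ)/def2-SVP to B3LYP-D3(BJ)/def2-TZVP.

How often such an estimate holds was counted on some computed cases of the class; for further cases it may hold less often.

On the same geometries the more reliable ωB97M-V/def2-TZVP gives reaction energies of +1.3 kcal/mol for the fluoro member and -0.7 kcal/mol for the trifluoroacetyl member.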